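`CC(C)(O)[C:4](O)([O:8][CH3:5])[O:2]C`

Let us put the left-hand side on the board and read it slowly. C4 stands at the centre. It holds one hydroxyl group and two methoxy groups, one attached through O8 and one through O2, and its fourth neighbour is a carbon that bears two methyl groups and a hydroxyl group of its own. We call the methyl carbon on O8 C5. With labels, the step is `CC(C)(O)[C:4](O)([O:8][CH3:5])[O:2]C>>C[O:2][CH3:5].CC(C)(O)[C:4](O)=[O:8]`. So we start from `COC(O)(OC)C(C)(C)O`, and on the right we find two molecules: dimethyl ether, `COC`, and the carboxylic acid `CC(C)(O)C(=O)O`.

Now we count what has to change. C5-O2 forms, O8-C5 breaks, C4-O2 breaks, and C4-O8 rises to a double bond. That makes one bond formed and two broken. The methyl carbon C5 has to pass from one oxygen on C4 to the other, and the reacting atoms make a ring of four atoms at the transition state. The other methyl group stays on O2 and comes away with it as part of the ether. The hydroxyl group on C4 stays where it is, and the carbon with the two methyl groups appears unchanged in the acid.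

Before any number goes up on the board, we take the expectations in turn. The forecaster reasoned that a methyl transfer through four centres would be costly and that no partner would be there to stabilise the developing charge. It thought that the hydroxyl on C4 and the lone pairs of O8 should give some relief by pushing electron density toward C4.

Then comes the sequence. The forecaster judged C4-O2 to be the weakest link. It reasoned that stretching this bond would be rewarded by growing carbonyl character at C4. The forecaster argued that C5 could not leave O8 until O2 stood close enough to accept it. It concluded that C4-O2 would lengthen first and that the methyl would move then. The forecaster expected the transition state to sit in the middle of the overall transformation. It expected a path in two stages.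

Now we turn to the calculation, and two conventions go up on the board. Unless something else is named, an energy here is an electronic energy at B3LYP-D3(BJ)/def2-SVP in the gas phase, and a barrier is counted from the minimum at the reactant end of the path. The bond orders are of Wiberg's kind, in the IAO basis.

We put a finger on the methyl carbon C5 and on O2, and we read off the three distances around them. 1% into the stretch of the path in which the bonds change, the electronic energy at B3LYP-D3(BJ)/def2-SVP in the gas phase stands at 32.5 kcal/mol above the minimum at the reactant end of the path; C5-O2 is 2.42 Å long (bond order 0.03), O8-C5 is 1.72 Å long (0.86), C4-O2 is 1.40 Å long (0.92).

Where does the transition state lie, and what do the same three bonds look like there? The transition state comes at 37% of the stretch of the path in which the bonds change. 37% into the stretch of the path in which the bonds change, the electronic energy at B3LYP-D3(BJ)/def2-SVP in the gas phase stands at 76.1 kcal/mol above the minimum at the reactant end of the path; C5-O2 is 2.06 Å long (bond order 0.40), O8-C5 is 2.20 Å long (0.38), C4-O2 is 1.50 Å long (0.75). The blind forecast that the transition state would be central holds: judged by how far the bond changes have come, the transition state is central.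

How high is this saddle? The calculation arrives at a barrier in electronic energy above the minimum at the reactant end of the path at B3LYP-D3(BJ)/def2-SVP in the gas phase that comes to 76.1 kcal/mol. Right beside it we write a barrier in electronic energy above the minimum at the reactant end of the path at ωB97M-V/def2-TZVP//B3LYP-D3(BJ)/def2-SVP in the gas phase that comes to 77.1 kcal/mol. The blind forecast of 52.0 kcal/mol for the barrier in electronic energy above the minimum at the reactant end of the path at B3LYP-D3(BJ)/def2-SVP in the gas phase was 24.1 kcal/mol too low.

Do the bonds change together or one after the other? We mark on the board where each one stands at its midpoint. O8-C5 reaches half of its change at 32% of the stretch of the path in which the bonds change; C5-O2 reaches half of its change at 41% of that stretch; C4-O2 reaches half of its change at 61% of that stretch. As for the sequence of the two breaking bonds, the blind forecast that C4-O2 would change before O8-C5 along the path does not hold: along the path C4-O2 lags behind O8-C5. At the transition state, O8-C5 is further along than C4-O2.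

And the shape of the whole path? The blind forecast that the path would run in two stages does not hold: the path has a single stage.

Past the saddle, we go back to the same three distances and read them once more. 99% into the stretch of the path in which the bonds change, the electronic energy at B3LYP-D3(BJ)/def2-SVP in the gas phase stands at 19.6 kcal/mol above the minimum at the reactant end of the path; C5-O2 is 1.42 Å long (bond order 0.96), O8-C5 is 2.64 Å long (0.01), C4-O2 is 2.15 Å long (0.12). The point at 99% of that stretch is not the path's end: its energy stands 24.8 kcal/mol above the minimum at the product end of the path. The step comes with a reaction energy in electronic energy between the minima at the two ends of the path at B3LYP-D3(BJ)/def2-SVP in the gas phase that comes to -5.2 kcal/mol.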